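`N#C[S@:1](=O)[O:9][CH2:5][C:7]#[CH:4]`

We have to make C4-S1 and break C5-O9 in this step: `N#C[S@:1](=O)[O:9][CH2:5][C:7]#[CH:4]>>N#C[S@@:1](=O)([CH:4]=[C:7]=[CH2:5])=[O:9]`. As drawn, from left to right, this step is a [2,3] rearrangement of a propargyl sulfinate to an allenyl sulfone.

Let us read the left side atom by atom, at an easy pace. S1 carries the cyano group, an oxygen drawn double that has no label, and O9 as a single-bonded link. O9 is bonded to the methylene carbon C5, C5 is joined to C7, and C7 is triple-bonded to the terminal carbon C4, which still holds its hydrogen.

Now the right side. S1 is bonded to C4, and C5-O9 is lost. O9 is drawn double to S1, which now carries two doubly bonded oxygens beside the cyano group. C4, C7 and C5 make up an allene chain, with C5 as a methylene end.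

Other bonds differ between the two drawings as well. O9-S1 rises to a double bond. C7-C5 rises to a double bond. C4-C7 is drawn triple on the left and double on the right. The new bond joins S1 to C4, and the old one ties O9 to C5, the other end of the three-carbon chain. S1, O9, C5, C7 and C4 are the reacting atoms, and at the transition state they form a ring of five atoms.

The drawings stop there, and for the rest we need energies and bond orders from the calculation. For all of what comes, barriers are counted from the minimum at the reactant end of the path; unless something else is named they are given in electronic energy, in the gas phase, at B3LYP-D3(BJ)/def2-SVP. Charges are IAO charges and bond orders are Wiberg bond orders in the IAO basis. The path has a single stage.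

Our eyes go to S1 and C4, which have to meet, and to C5 and O9, which have to part. 25% into the stretch of the path in which the bonds change, the electronic energy at B3LYP-D3(BJ)/def2-SVP in the gas phase stands at 31.4 kcal/mol above the minimum at the reactant end of the path; C4-S1 is 2.40 Å long (bond order 0.18), C5-O9 is 1.70 Å long (0.70).

Where on this stretch does the transition state lie? The transition state lies at 42% of the stretch of the path in which the bonds change.

How high does it stand? In the calculation the path carries a 36.1 kcal/mol barrier in electronic energy above the minimum at the reactant end of the path at B3LYP-D3(BJ)/def2-SVP in the gas phase, and beside it stands a 35.0 kcal/mol barrier in electronic energy above the minimum at the reactant end of the path at ωB97M-V/def2-TZVP//B3LYP-D3(BJ)/def2-SVP in the gas phase.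

How far has the change in the two bonds come at that saddle point? The two forming and breaking bonds have made 47% of their change in bond order at the transition state, on average: by that measure (under 40% early, over 60% late) it is central; where it lies on the way, in per cent of the stretch, is another measure.

Past the transition state we look again at C4, S1, C5 and O9. 75% into the stretch of the path in which the bonds change, the electronic energy at B3LYP-D3(BJ)/def2-SVP in the gas phase stands at 25.7 kcal/mol above the minimum at the reactant end of the path; C4-S1 is 2.02 Å long (bond order 0.59), C5-O9 is 2.27 Å long (0.12). The point at 75% of that stretch is not the path's end: its energy stands 25.9 kcal/mol above the minimum at the product end of the path. The step as a whole comes with a reaction energy in electronic energy between the minima at the two ends of the path at B3LYP-D3(BJ)/def2-SVP in the gas phase that comes to -0.2 kcal/mol. A basis as small as def2-SVP describes oxidised sulfur poorly. B3LYP-D3(BJ)/def2-SVP puts this step's reaction energy too high: on the same geometries ωB97M-V/def2-TZVP gives -12.6 kcal/mol.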